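The bonds at stake are those between the labelled atoms of `O=[C:3]1[O:7][CH2:1][C@@H:2]1c1ccoc1>>O=[C:3]=[CH:2]c1ccoc1.[O:7]=[CH2:1]`: C2-C1 and O7-C3 break, while C2-C3 and C1-O7 each rise to a double bond. The step drawn here, read from left to right, is a [2+2] cycloreversion of a beta-lactone to a ketene and a carbonyl compound.

The reactant `O=[C:3]1[O:7][CH2:1][C@@H:2]1c1ccoc1` holds a four-membered ring of the atoms C3, O7, C1 and C2. C3 is the carbonyl carbon of the lactone: it bears an exocyclic oxygen, carries no hydrogen, and is bonded to the ring oxygen O7 and to C2. O7 links C3 to C1. C1 is a methylene carbon, bonded to O7 and C2. C2 is the stereocentre of the ring: it bears one hydrogen and a furan ring attached through its beta carbon, and it is bonded to C1 and C3. The two bonds that break are opposite edges of the four-membered ring, and the two that rise to double bonds are the remaining edges. The furan ring carries no label, and none of its bonds stands among those that change. The exocyclic oxygen stays on C3 on both sides of the arrow, and every hydrogen stays on the carbon that bears it in the reactant.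

The right side of the arrow holds two molecules and the four-membered ring is gone. In the ketene `O=[C:3]=[CH:2]c1ccoc1`, C3 bears double bonds to its oxygen and to C2, and C2 now has three neighbours: C3, its hydrogen and the furan ring. In formaldehyde, `[CH2:1]=[O:7]`, O7 is doubly bonded to C1, a carbon with its two hydrogens.

Counted from the reactant at its lowest located minimum; in this class one molecule passes through the saddle point; all at B3LYP-D3(BJ)/def2-SVP in the gas phase, the geometries and harmonic frequencies too. Zero-point energy is what a molecule's vibrations keep at absolute zero; a barrier takes in its change from starting point to saddle point. A correction of -3.6 kcal/mol leads from 57.3 kcal/mol in electronic energy to 53.7 kcal/mol with zero-point energy. In the 166 reactions counted for this class the median correction is -3.0 kcal/mol, four in five from -3.5 kcal/mol to -2.6 kcal/mol. For a further reaction of the class: its electronic barrier less 3.0 kcal/mol, margin 0.5 kcal/mol: enough in at least four of five counted reactions. What the median correction gives here, 54.3 kcal/mol, misses the computed 53.7 kcal/mol by 0.6 kcal/mol: outside the margin.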